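In `CCC[C@@H:7]1[O:4][O:5][O:2][CH2:8]1>>[O+:2]([O-:5])=[CH2:8].CCC[CH:7]=[O:4]` the bonds that have to break are C8-C7 and O5-O4. As drawn, from left to right, this step is a cycloreversion of a primary ozonide to a carbonyl oxide and a carbonyl compound. What do you have on the left? The reactant `CCC[C@H:7]1[CH2:8][O:2][O:5][O:4]1` is a five-membered ring of two carbons and three oxygens in a row, running C7, O4, O5, O2, C8. C7 carries a propyl chain and one hydrogen and is a stereocentre as drawn; C8 is a methylene carbon. And on the right? You get two molecules. The carbonyl oxide `[CH2:8]=[O+:2][O-:5]` is built from C8, O2 and O5, with a formal positive charge on O2 and a formal negative charge on O5. The carbonyl compound `CCC[CH:7]=[O:4]` is an aldehyde with the propyl chain on C7. Which bonds are new on the product side? Between atoms that were apart, none. C8-O2 rises to a double bond, and O4-C7 rises to a double bond.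

The two levels differ in how the energy is computed, not in the structures: the geometries are those of B3LYP-D3(BJ)/def2-SVP; a reaction energy is the difference between the separate, relaxed molecules of the two sides; all energies are electronic energies in the gas phase. At B3LYP/def2-SVP this step's reaction energy is 1.3 kcal/mol; at B3LYP-D3(BJ)/def2-SVP it is 4.7 kcal/mol, a shift of +3.4 kcal/mol. For this class (31 counted steps), the same change of level shifts the reaction energy by +4.4 kcal/mol in the median, by +3.4 kcal/mol to +5.3 kcal/mol in eight of ten; this step is among those counted and lies at the lower end of that span. As to a further step of the class, the reaction energy at B3LYP-D3(BJ)/def2-SVP is estimated as the one at B3LYP/def2-SVP plus 4.4 kcal/mol, allowing 1.0 kcal/mol (how far that span reaches from its median); it is the shift's spread that the margin measures: how near either level comes to the true value is another matter. This step by the rule: 1.3 kcal/mol plus 4.4 kcal/mol comes to 5.7 kcal/mol; at B3LYP-D3(BJ)/def2-SVP the calculation gives 4.7 kcal/mol; the two values lie 1.0 kcal/mol apart, inside the margin.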